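Start with what sits on and around the reacting atoms in this reaction, drawn here with its labels: `CS[C:5](=[S:3])[O:2][c:7]1ccccc1C(=O)N(C)C>>CS[C:5]([S:3][c:7]1ccccc1C(=O)N(C)C)=[O:2]`.

As drawn, from left to right, this step is a 1,3 shift of an aryl group from oxygen to sulfur in O-aryl thiono compounds.

What do you find on C5 in the reactant? It carries three groups: a methylthio group, attached through its sulfur; S3, attached through a double bond; and O2, attached through a single bond. How does that carbon reach the benzene ring? Through O2, which is bonded to C5 on one side and to the ring carbon C7 on the other. S3 is a terminal atom, and its sole bond goes to C5.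

Now look at the neighbours of C7. You see two ring carbons there, and one of them carries a dimethylamide group, attached through its carbonyl carbon. That puts the amide ortho to the oxygen substituent, right beside the ring carbon that changes partners.

What is new in the product? C7-O2 breaks and C7-S3 forms, so the ring is now attached to sulfur. O2-C5 rises to a double bond and C5-S3 drops to a single bond. You now have O2 as a carbonyl oxygen on C5, and S3 as a bridge between C5 and C7.

Electronic energies in the gas phase, barriers from the reactant at its lowest located minimum; both levels on geometries from B3LYP-D3(BJ)/def2-SVP.

This step's barrier is 43.4 kcal/mol at B3LYP-D3(BJ)/def2-SVP and 40.5 kcal/mol at B3LYP-D3(BJ)/def2-TZVP: it moves by -2.9 kcal/mol.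

Computed alike, 253 steps of its class show a median move of -2.3 kcal/mol; eight of ten moves range from -2.5 kcal/mol to -1.9 kcal/mol: this step lies under the lower end of that span.

For a next step of this class computed alike, add the class's median to its barrier at B3LYP-D3(BJ)/def2-SVP and allow 0.4 kcal/mol either way for the barrier at B3LYP-D3(BJ)/def2-TZVP: no fewer than eight of ten counted steps lay within the allowance.

Taken as it is, this step's barrier at B3LYP-D3(BJ)/def2-SVP misses the one at B3LYP-D3(BJ)/def2-TZVP by 2.9 kcal/mol; the sum with the median is 41.1 kcal/mol, 0.6 kcal/mol the distance left: outside the allowance.

This step belongs to the 253 steps counted.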